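Student: In the decarbonylation of `[H]/N=C/NC=O`, where along the path does the formyl hydrogen move, and how high is the climb?

Tutor: Start with what the drawing shows; with labels it is `[H]/[N:2]=[CH:9]/[NH:1][CH:7]=[O:4]`. C7 is a formyl carbon. It carries the hydrogen H7, a double bond to the oxygen O4, and a single bond to N1. N1 is an amino nitrogen with one hydrogen of its own, and it is joined to C9. C9 bears one hydrogen and a double bond to the imine nitrogen N2. The products are carbon monoxide, `[C-:7]#[O+:4]`, and a fragment drawn with separated charges, `[NH-:1][CH+:9][NH2:2]`. Reading one side against the other, N2-H7 forms, C7-H7 breaks, and N1-C7 breaks. At the transition state H7, C7, N1, C9 and N2 make up a five-membered ring, and O4 stands outside it.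

A forecaster who saw only the structures made four guesses. The forecaster reasoned that N1 shares its lone pair with the carbonyl group, so that the bond from N1 to the formyl carbon would be costly to give up. It reasoned that the bond from the formyl carbon to its hydrogen is also strong, and that the gain from the triple bond of carbon monoxide should arrive only when both bonds are largely gone. The conjugated nitrogen chain was expected to ease the cost somewhat, but the forecaster concluded that the barrier would remain that of a hard unimolecular extrusion. On the sequence, the forecaster expected the hydrogen transfer to come first. It thought that charge building on the formyl carbon would then push the nitrogen out. The transition state should therefore be centred on the hydrogen motion and be central in overall progress. The cleavage of the carbon-nitrogen bond was expected as a second, separate stage of the same path.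

Now walk the path. Two conventions before any figure: the level is B3LYP-D3(BJ)/def2-SVP in the gas phase and the energies are given in electronic energy, unless something else is named; a barrier is counted from the minimum at the reactant end of the path. Likewise, the bond orders are of Wiberg's kind, in the IAO basis and the charges are IAO charges.

Look at the reactant end of the stretch and ask where H7 stands between its two partners: at 2% of the stretch of the path in which the bonds change the electronic energy at B3LYP-D3(BJ)/def2-SVP in the gas phase is 13.2 kcal/mol above the minimum at the reactant end of the path, with N2-H7 at 1.91 Å (bond order 0.04), C7-H7 at 1.11 Å (0.86), N1-C7 at 1.49 Å (1.01).

The top of the path is next. The calculation finds a barrier in electronic energy above the minimum at the reactant end of the path at B3LYP-D3(BJ)/def2-SVP in the gas phase that comes to 44.4 kcal/mol. Single-point energies on the same geometries give a barrier in electronic energy above the minimum at the reactant end of the path at ωB97M-V/def2-TZVP//B3LYP-D3(BJ)/def2-SVP in the gas phase that comes to 44.6 kcal/mol. As to the height, the blind forecast of 55.0 kcal/mol for the barrier in electronic energy above the minimum at the reactant end of the path at B3LYP-D3(BJ)/def2-SVP in the gas phase was 10.6 kcal/mol too high.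

Where does this summit lie? The transition state comes at 31% of the stretch of the path in which the bonds change. Regarding its position, the blind forecast that the transition state would be central holds: judged by how far the bond changes have come, the transition state is central.

Beyond the summit, keep your eye on the same three bonds and on which atom now has H7: at 50% of the stretch of the path in which the bonds change the electronic energy at B3LYP-D3(BJ)/def2-SVP in the gas phase is 36.1 kcal/mol above the minimum at the reactant end of the path, with N2-H7 at 1.03 Å (bond order 0.78), C7-H7 at 1.87 Å (0.12), N1-C7 at 1.83 Å (0.50).

What of the two bonds to the hydrogen? In the calculation, along the path C7-H7 and N2-H7 change together. For the hydrogen's old bond against the carbon-nitrogen bond, the blind forecast that C7-H7 would change before N1-C7 along the path has the numbers leaning in its favour: they put C7-H7 ahead, though not by enough on every measure for a firm call.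

That leaves the shape of the path. The forecast that the path would run in two stages does not hold: the path has a single stage.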